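`CO[C@@H:6]1[C:2](=O)[CH:4]=[C:9]1F`

Look at the ring first. C6 carries the methoxy group and one hydrogen, and it sits right next to C2, the carbonyl carbon. C9, the other neighbour of C6, carries the fluorine. C4 carries one hydrogen and stands between C2 and C9. These four carbons make up one four-membered ring, with a double bond between C4 and C9. The step as drawn is `CO[C@@H:6]1[C:2](=O)[CH:4]=[C:9]1F>>CO/[CH:6]=[C:9](\F)[CH:4]=[C:2]=O`. The step drawn here, read from left to right, is an electrocyclic ring opening of a cyclobutenone to a vinylketene.

Read across the arrow and the ring is gone: the open chain runs C6, C9, C4, C2, and the oxygen stays on C2. The methoxy group stays on C6 and the fluorine stays on C9. One bond breaks, C2-C6, and no bond forms. C2-C4 rises to a double bond, C9-C6 rises to a double bond, and C4-C9 drops to a single bond.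

The forecaster reasoned that the methoxy group on C6 should bring the barrier down. It argued that this group would support the positive character building at C6 as C2-C6 stretches. The forecaster reasoned that the opening should give off a good deal of energy, so the transition state should come early. The forecaster concluded that the breaking of C2-C6 and the turning of the end groups would run as one event through a single transition state.

Now to the path itself. To put figures on it, energies are given in electronic energy at B3LYP-D3(BJ)/def2-SVP in the gas phase, unless something else is named, and a barrier is counted from the minimum at the reactant end of the path. The bond orders are of Wiberg's kind, in the IAO basis.

Where does the transition state lie? The transition state comes at 51% of the stretch of the path in which the bonds change. The bond to look at is C2-C6: 50% into the stretch of the path in which the bonds change, the electronic energy at B3LYP-D3(BJ)/def2-SVP in the gas phase stands at 18.4 kcal/mol above the minimum at the reactant end of the path; C2-C6 is 2.08 Å long (bond order 0.42). On the position of the saddle point, the blind forecast that the transition state would be early does not hold: judged by how far the bond changes have come, the transition state is central.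

How high is the pass? The opening has a barrier in electronic energy above the minimum at the reactant end of the path at B3LYP-D3(BJ)/def2-SVP in the gas phase that comes to 18.4 kcal/mol. Beside it, the calculation has a barrier in electronic energy above the minimum at the reactant end of the path at ωB97M-V/def2-TZVP//B3LYP-D3(BJ)/def2-SVP in the gas phase that comes to 22.9 kcal/mol. The blind forecast of 24.0 kcal/mol for the barrier in electronic energy above the minimum at the reactant end of the path at B3LYP-D3(BJ)/def2-SVP in the gas phase was 5.6 kcal/mol too high. The shape of the path is the remaining matter: the blind forecast that the path would run in one stage holds: the path has a single stage.

Now look again at C2-C6: 96% into the stretch of the path in which the bonds change, the electronic energy at B3LYP-D3(BJ)/def2-SVP in the gas phase stands at 6.8 kcal/mol above the minimum at the reactant end of the path; C2-C6 is 2.57 Å long (bond order 0.08). The point at 96% of that stretch is not the path's end: its energy stands 10.5 kcal/mol above the minimum at the product end of the path. The step as drawn has a reaction energy in electronic energy between the minima at the two ends of the path at B3LYP-D3(BJ)/def2-SVP in the gas phase that comes to -3.7 kcal/mol.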